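The bonds to be broken in `C[n:5]1[n:7][n:1][c:2](-c2ccccc2C2CCC2)[n:3]1>>C[N-:5][N+:3]#[C:2]c1ccccc1C1CCC1.[N:7]#[N:1]` are C2-N1 and N5-N7. As drawn, from left to right, this step is a loss of dinitrogen from a 2,5-disubstituted tetrazole to a nitrile imine.

The reactant, `C[n:5]1[n:7][n:1][c:2](-c2ccccc2C2CCC2)[n:3]1`, is built on a five-membered ring of one carbon and four nitrogens, which runs C2, N1, N7, N5, N3 and back to C2. N5 carries a methyl group. C2 carries a benzene ring, and the carbon of that benzene ring next to the point of attachment bears a cyclobutyl group. N1, N7 and N3 have their two ring neighbours and no substituent. The methyl group, the benzene ring and the cyclobutyl group stay as drawn on both sides of the arrow.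

Breaking C2-N1 and N5-N7 opens the ring at two places and leaves two fragments. One fragment is the neighbouring pair N7 and N1, which departs as `[N:7]#[N:1]`, with N7-N1 drawn as a triple bond. The other fragment is the open chain of C2, N3 and N5, drawn as `C[N-:5][N+:3]#[C:2]c1ccccc1C1CCC1`. What is new in it is the triple bond C2-N3 and a pair of formal charges on neighbouring atoms. C2 now bears the aryl group and N3. N3 carries the formal positive charge and has C2 and N5 as its neighbours. N5 carries the formal negative charge and bears the methyl group and N3.

The geometries come from B3LYP-D3(BJ)/def2-SVP; the barriers, electronic energies in the gas phase, count from the reactant at its lowest located minimum. This step's barrier is 42.6 kcal/mol at B3LYP/def2-SVP and 42.2 kcal/mol at B3LYP-D3(BJ)/def2-SVP: it moves by -0.4 kcal/mol. That move has a median of -0.1 kcal/mol in its class (171 steps computed alike) and runs from -0.6 kcal/mol to +0.2 kcal/mol in eight of ten: this step lies inside that span. Between B3LYP/def2-SVP and B3LYP-D3(BJ)/def2-SVP the class's median move is small, -0.1 kcal/mol: on a next step of this class computed alike it is the allowance that counts: 0.5 kcal/mol around the barrier at B3LYP/def2-SVP with the median added, as in eight of ten or more of these steps. This step's own sum, 42.5 kcal/mol, misses its barrier at B3LYP-D3(BJ)/def2-SVP by 0.3 kcal/mol: within the allowance; with nothing added the two barriers lie 0.4 kcal/mol apart; this step is one of the 171 steps counted.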